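`COC(=O)O[CH:5]=[CH2:10].CC(C)[C:8](=[O:3])[O:1][OH:4]>>COC(=O)O[C@H:5]1[CH2:10][O:4]1.CC(C)[C:8]([OH:3])=[O:1]`

`COC(=O)O[CH:5]=[CH2:10].Fc1cc(F)cc([C:8](=[O:3])[O:1][OH:4])c1>>COC(=O)O[C@H:5]1[CH2:10][O:4]1.Fc1cc(F)cc([C:8]([OH:3])=[O:1])c1`

The two reactions shown share their class: either one, taken from left to right as drawn, is an epoxidation of an alkene by a peracid (the Prilezhaev reaction).

The isopropyl member and the 3,5-difluorophenyl member share one alkene, methyl vinyl carbonate, on the left-hand side and one epoxide on the right-hand side, and the same labels mark the reacting atoms in each. In the alkene, C5 bears the carbonate oxygen and C10 is the methylene end. Beside the alkene stands a peracid, in which C8 bears O3 by a double bond and O1 by a single bond, and O1 is joined to O4, which carries H4. The right-hand side holds the epoxide and a carboxylic acid. The epoxide is a three-membered ring of two carbons and one oxygen. C10-O4 and C5-O4 close that ring, and H4-O3 forms on the acid. The O4-O1 and O4-H4 bonds are lost. C10-C5 drops to a single bond, O1-C8 rises to a double bond, and C8-O3 drops to a single bond. The one group that differs stands on C8: isopropyl in the isopropyl member, 3,5-difluorophenyl in the 3,5-difluorophenyl member. On the left-hand side it belongs to the peracid and on the right-hand side to the acid, on C8 both times, an atom whose bonds change. The two fluorines of the aryl group lie further off, on its ring. The epoxide carries no part of this group.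

Structures are not part of the comparison: reactants and products are those optimised at B3LYP-D3(BJ)/def2-SVP for both levels; right-hand side less left-hand side, taken between the separate, relaxed molecules of the two sides: that is either member's reaction energy; a difference of 1.0 kcal/mol or less is too close to call; above that, the lower reaction energy is the more negative or less positive one; what is compared throughout is the electronic reaction energy in the gas phase.

At B3LYP/def2-SVP, -48.2 kcal/mol is computed as the reaction energy of the isopropyl member, -49.8 kcal/mol as that of the 3,5-difluorophenyl member; the two differ by 1.6 kcal/mol, with the 3,5-difluorophenyl member the lower.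

At B3LYP-D3(BJ)/def2-SVP the isopropyl member shows a reaction energy of -48.0 kcal/mol, the 3,5-difluorophenyl member one of -49.5 kcal/mol; the 3,5-difluorophenyl member's reaction energy is the lower of the two, by 1.5 kcal/mol.

The difference, the 3,5-difluorophenyl member's reaction energy less the isopropyl member's, is itself a reaction energy: that of a formal exchange, the 3,5-difluorophenyl member's reaction run forwards and the isopropyl member's run backwards.

The shifts from B3LYP/def2-SVP to B3LYP-D3(BJ)/def2-SVP are +0.2 kcal/mol (the isopropyl member) and +0.3 kcal/mol (the 3,5-difluorophenyl member); that takes the difference from -1.6 kcal/mol to -1.5 kcal/mol: a change of 0.1 kcal/mol.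

From 492 reactions of this class 756 pairs were formed and counted: a pair's difference changes by a median of 0.1 kcal/mol, against 0.1 kcal/mol for a reaction energy alone, both as sizes; in eight pairs out of ten the change is 0.2 kcal/mol or less; a lower member is named at B3LYP/def2-SVP in 426 pairs; at B3LYP-D3(BJ)/def2-SVP that member stays lower in 410, gives way in none, and the call is too close in 16; this pair was itself counted for the class.

On a further pair from this class, no correction is applied: the difference at B3LYP/def2-SVP is taken over at B3LYP-D3(BJ)/def2-SVP, and eight times out of ten that misses by 0.2 kcal/mol or less; the lower member stays the lower in 410 of 426 pairs that can be ranked; in this class one reaction energy alone shifts no more than a difference changes: 0.1 kcal/mol against 0.1 kcal/mol in the median; the counts compare one setting with the other and give no verdict on either level.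

Held against that rule, this pair's difference changes by 0.1 kcal/mol, within the rule's 0.2 kcal/mol; and the 3,5-difluorophenyl member keeps the lower reaction energy from B3LYP/def2-SVP to B3LYP-D3(BJ)/def2-SVP.

How often such an estimate holds was counted on some computed cases of the class; for further cases it may hold less often.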